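A quaternary carbon bearing two methyl groups and a cyclic acetal stands next to the reacting carbonyl carbon in the structures as drawn: `CC(C)(C1OCCO1)[CH:8]=[O+:6][BH3-:5]>>CC(C)(C1OCCO1)[CH2:8][O:6][BH2:5]`. The step drawn here, read from left to right, is a hydride shift from boron to carbon in the Lewis adduct of a borane and a carbonyl compound. The acetal ring has five members, two of them oxygen atoms. The carbon next to C8 carries no hydrogen atom. On the left stands `[BH3-:5][O+:6]=[CH:8]C(C)(C)C1OCCO1`, whose oxygen O6 is bonded to the boron atom B5. C8 bears one hydrogen atom and is joined to O6 by a double bond. O6 carries a formal positive charge and B5 a formal negative charge. Three hydrogen atoms sit on B5, and one of them is the named H5. On the right stands `[BH2:5][O:6][CH2:8]C(C)(C)C1OCCO1`, a neutral alkoxyborane. The new bond is H5-C8, and the bond that is lost is B5-H5. With H5 attached, C8 is a methylene carbon. C8-O6 drops to a single bond, and the formal charges on O6 and B5 are gone. Two hydrogen atoms remain on B5.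

The class is one in which one molecule becomes another; a reaction energy here is the product side's energy less the reactant side's, taken between the reactant and the product, each at its lowest located minimum; the geometries, the harmonic frequencies and the energies all come from one level, B3LYP-D3(BJ)/def2-SVP in the gas phase; free energies are for ideal gases at 298.15 K, each species at 1 atm. This step's reaction energy is -37.5 kcal/mol in electronic energy and -34.4 kcal/mol in free energy: a correction of +3.1 kcal/mol. The number of molecules stays the same, so translation and nearly all rotation carry over: the entropy term alone comes to +0.8 kcal/mol; zero-point energy and thermal enthalpy make up the other +2.3 kcal/mol of the correction. Whatever the class, over 14,077 computed steps in which one molecule becomes another, the largest with 26 non-hydrogen atoms, the corrections have their median at 0.0 kcal/mol; -1.7 kcal/mol to +2.8 kcal/mol holds four in five; without a class to go by, the estimate is the electronic reaction energy itself, give or take 2.8 kcal/mol. Within the class, over 253 counted steps, the correction has its median at +2.8 kcal/mol; +1.7 kcal/mol to +3.7 kcal/mol holds four of five; this step's own correction lies inside that range. Knowing the class sharpens the estimate: add 2.8 kcal/mol to the electronic reaction energy of a further step to reach the one in free energy, margin 1.1 kcal/mol, that range's farthest reach from its median; the margins told here describe the correction's spread, not the reaction energy's accuracy. On this step the coarser rule adds nothing: -37.5 kcal/mol against -34.4 kcal/mol computed, 3.1 kcal/mol apart, outside the coarser rule's margin of 2.8 kcal/mol. By the class's rule the estimate is -37.5 kcal/mol plus 2.8 kcal/mol, or -34.7 kcal/mol: a gap of 0.3 kcal/mol to the computed -34.4 kcal/mol, inside that rule's margin of 1.1 kcal/mol; on this step the class's rule is the closer of the two.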